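`CC(=O)/[CH:4]=[CH:2]\[O:6][CH2:5][C:1]#[CH:8]`

Start with what is drawn and nothing else. An acetyl group sits on C4. C4 is double-bonded to C2, and C2 carries O6. O6 holds the methylene carbon C5, and C5 is joined to C1 of a terminal alkyne that ends in C8.

The reaction as drawn: `CC(=O)/[CH:4]=[CH:2]\[O:6][CH2:5][C:1]#[CH:8]>>CC(=O)[C@H:4]([CH:8]=[C:1]=[CH2:5])[CH:2]=[O:6]`.

As drawn, from left to right, this step is a propargyl Claisen-type [3,3]-sigmatropic rearrangement to an allene.

Which bonds have to change? Compare the two sides: C4-C8 forms and O6-C5 breaks, while C2-O6 rises to a double bond, C4-C2 drops to a single bond, C5-C1 rises to a double bond and C1-C8 drops from a triple to a double bond. At the transition state the reacting atoms form a ring of six atoms, and in the form followed here the acetyl carbonyl group is s-trans to the reacting C4-C2 double bond.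

What might one claim from these structures alone? The forecaster thought the acetyl group would polarise the enol ether and make the step asynchronous. The forecaster reasoned that O6-C5 would loosen ahead of C4-C8, since the alkyne beside C5 should stabilise partial cation character there and the enol oxygen should readily become a carbonyl. The forecaster argued that the alkyne would have to bend toward an allene, so the transition state should not be very early. The forecaster judged that the transition state would be central, with one bond well broken and the other only partly made. The forecaster reasoned that losing the alkyne pi system and the acetyl conjugation would raise the barrier, but the polar path should get help from the acetyl group. The forecaster expected one concerted passage through a single transition state with no intermediate.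

Now for the calculation, and first its terms. Barriers are counted from the minimum at the reactant end of the path; unless something else is named they are given in electronic energy, in the gas phase, at B3LYP-D3(BJ)/def2-SVP. By bond order is meant the Wiberg bond order in the IAO basis.

Take C4 and C8, then O6 and C5: how far apart are they? 1% into the stretch of the path in which the bonds change, the electronic energy at B3LYP-D3(BJ)/def2-SVP in the gas phase stands at 15.8 kcal/mol above the minimum at the reactant end of the path; C4-C8 is 2.66 Å long (bond order 0.04), O6-C5 is 1.47 Å long (0.87).

Where does the transition state lie? The transition state comes at 38% of the stretch of the path in which the bonds change. The blind forecast that the transition state would be central does not hold: judged by how far the bond changes have come at the transition state, 38% on average (under 40% early, over 60% late), the transition state is early; the per cent of the stretch says where it lies on the way, which is another measure.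

How high is the saddle between C4 and C8? The calculation gives a barrier of 31.5 kcal/mol in electronic energy above the minimum at the reactant end of the path at ωB97M-V/def2-TZVP//B3LYP-D3(BJ)/def2-SVP in the gas phase. Beside it stands a barrier of 27.3 kcal/mol in electronic energy above the minimum at the reactant end of the path at B3LYP-D3(BJ)/def2-SVP in the gas phase. The blind forecast of 30.0 kcal/mol for the barrier in electronic energy above the minimum at the reactant end of the path at B3LYP-D3(BJ)/def2-SVP in the gas phase came out 2.7 kcal/mol too high.

Do O6-C5 and C4-C8 change together or one after the other? O6-C5 is half changed at 40% of the stretch of the path in which the bonds change; C4-C8 is half changed at 52% of that stretch. The blind forecast that O6-C5 would change before C4-C8 along the path has the numbers leaning in its favour: they put O6-C5 ahead, though not by enough on every measure for a firm call.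

And how many stages does the path have? The forecast that the path would run in one stage holds: the path has a single stage.

Further along the stretch, what has become of C4-C8 and O6-C5? 75% into the stretch of the path in which the bonds change, the electronic energy at B3LYP-D3(BJ)/def2-SVP in the gas phase stands at 8.9 kcal/mol above the minimum at the reactant end of the path; C4-C8 is 1.78 Å long (bond order 0.76), O6-C5 is 2.19 Å long (0.11).

At 75% of that stretch the path is not yet at its end: the energy there lies 28.3 kcal/mol above the minimum at the product end of the path. The step shows a -19.4 kcal/mol reaction energy in electronic energy between the minima at the two ends of the path at B3LYP-D3(BJ)/def2-SVP in the gas phase.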